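`CO[C:2]1=[C:3](C)[CH2:6][S:8](=O)(=O)[CH2:7]1>>CO[C:2]([C:3](C)=[CH2:6])=[CH2:7].O=[S:8]=O`

`COC(=O)[C:2]1=[C:3](C)[CH2:6][S:8](=O)(=O)[CH2:7]1>>COC(=O)[C:2]([C:3](C)=[CH2:6])=[CH2:7].O=[S:8]=O`

Each of the two reactions drawn here, read from left to right, is a cheletropic loss of sulfur dioxide from a 3-sulfolene to a diene.

What stays the same in both reactions is the ring: five atoms, four of them carbon and one sulfur, with one carbon-carbon double bond and a methyl group. The sulfur, S8, carries two oxygens and stands between the two methylene carbons, C6 and C7. The ring double bond is C2-C3, and the methyl group sits on C3. In both reactions two bonds break, C6-S8 and C7-S8, and the drawing has no bond forming between atoms that start apart. With S8 gone, C3-C6 rises to a double bond, C2-C7 rises to a double bond, and C2-C3 drops to a single bond. The one change is the group on C2. The methoxy member has a methoxy group there, joined through its oxygen; the methoxycarbonyl member has a methyl ester, joined through its carbonyl carbon. C2 keeps all its neighbours, so the group is on no atom that loses a bond, but it stands right next to C7, which does. The products are sulfur dioxide and an open-chain diene with two methylene ends, C6 and C7, the methyl group on C3 and the varied group on C2.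

Two barriers that lie 1.0 kcal/mol or less apart count as too close to call; one set of geometries, from B3LYP-D3(BJ)/def2-SVP, serves both kinds of energy, and the harmonic frequencies come from there too; the numbers compared are barriers at B3LYP-D3(BJ)/def2-SVP in the gas phase; for either member a barrier is the height above the reactant at its lowest located minimum; a free energy here means 298.15 K and an ideal gas at 1 atm for every molecule.

In electronic energy the barrier is 17.9 kcal/mol for the methoxy member and 22.4 kcal/mol for the methoxycarbonyl member; the methoxy member's is the lower by 4.5 kcal/mol.

In free energy one finds a barrier of 16.2 kcal/mol for the methoxy member and of 19.6 kcal/mol for the methoxycarbonyl member: the methoxy member has the lower one, by 3.4 kcal/mol.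

From electronic energy to free energy the methoxy member's barrier moves by -1.7 kcal/mol and the methoxycarbonyl member's by -2.8 kcal/mol; taken as the methoxycarbonyl member's barrier less the methoxy member's, the gap is +4.5 kcal/mol in electronic energy and +3.4 kcal/mol in free energy, a move of 1.1 kcal/mol.

With 397 pairs of 293 reactions of this class counted, a gap moves by 0.4 kcal/mol in the median where a barrier moves by 2.5 kcal/mol (sizes alone), and by 1.2 kcal/mol or less in eight pairs of ten; among the 225 pairs with a called gap in electronic energy the order is the same in free energy for 179, the other way round for none and too close to call for 46; the count holds this pair too.

When a further pair of the class is taken up, carry the gap over from electronic energy to free energy unchanged and allow 1.2 kcal/mol, which covers eight cases of ten; against a gap's 0.4 kcal/mol, a barrier's own median move is 2.5 kcal/mol: twice as much or more; how true the harmonic treatment is lies outside these numbers.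

Here the gap moves by 1.1 kcal/mol and so lies within the 1.2 kcal/mol that eight of ten keep; the pair's order holds: the methoxy member has the lower barrier in electronic energy and in free energy.

How often such an estimate holds was counted on some computed cases of the class; for further cases it may hold less often.

With the geometries unchanged, a better level, ωB97M-V/def2-TZVP, gives electronic barriers of 31.4 kcal/mol for the methoxy member and 36.1 kcal/mol for the methoxycarbonyl member.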